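I need the structures down before anything else: `C(n1cc(c2c(ccc[n:3]2)c1=O)Br)C(=O)NCCC(C)C.[CH2:2]([Cl:1])C(=O)NC>>c1cc[n+:3](c2c1c(n(CC(NCCC(C)C)=O)cc2Br)=O)[CH2:2]C(=O)NC.[Cl-:1]`.

The forecaster thought at once of charge: two neutral partners would become a cation and an anion. It reasoned that this separation of charge would push the barrier up. The change drawn is a halide displacement at carbon by the ring nitrogen of a pyridine-type ring.

The forecaster pictured N3 using its lone pair to attack C2 from the back. It reasoned that much charge would have to build up before the chloride could leave. It concluded that the transition state should be late.

Then came the adjustments. The forecaster argued that the amide carbonyl beside C2 would help and lower the barrier. It expected N3 to be a weak nucleophile because of the lactam carbonyl and the bromine. It also expected the bromine to repel the incoming group. The forecaster judged that these effects would offset much of the help from the carbonyl.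

The bonds came next in its reasoning. It expected C2-Cl1 to be stretched well beyond its normal length. It expected N3-C2 to be clearly longer than the final bond, but well advanced.

I write those reasons down and commit to nothing of my own. Now I turn to the calculation.

The origin of both geometries and energies is OrbMol v2, which is a neural network potential. The measure is gas-phase electronic energy, from the complex of the two partners, unless noted.

C2-Cl1 breaks. I look at that bond now. The reactant has a C2-Cl1 length of 1.78 Å at the start of the path. The saddle point has C2-Cl1 measuring 2.44 Å at the transition state. The guess of 2.33 Å for C2-Cl1 was 0.11 Å too short.

N3-C2 forms. That bond is my next stop. The optimised saddle point has N3-C2 measuring 1.95 Å in the transition structure. The guess of 1.97 Å for N3-C2 lay 0.02 Å too long. The product has an N3-C2 separation of 1.48 Å in the path's last minimum.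

Lengths are done. I want bond orders as well. Wiberg bond orders and charges were taken from GFN2-xTB. The saddle point carries an N3-C2 bond order of 0.43 in the transition state beside a C2-Cl1 bond order of 0.44.

One question remains: how high is this step? The calculation finds a barrier of 47.9 kcal/mol. The blind guess of 28.0 kcal/mol for the barrier proved 19.9 kcal/mol too low. The barrier is that of one initial conformer. The potential imitates ωB97M-V/def2-TZVPD.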